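Take the reaction as drawn: `N=[C:6]=[N:7][CH:9]=[CH2:4].C=[CH2:2]>>[H]/N=[C:6](/[N:7]=[CH:9]\[CH3:4])[CH:2]=C`. What sits on the reacting atoms? C6 is the central carbon of the carbodiimide group, flanked by a terminal nitrogen bearing hydrogen and by N7. N7 carries the vinyl group, with C9 next to the nitrogen and C4 as its methylene end. In the other molecule, ethylene, C2 is a doubly bonded carbon that bears H2.

What must change can be read off as well. C6-C2 and C4-H2 form, and C2-H2 breaks. C6-N7 drops to a single bond, C9-N7 rises to a double bond, and C4-C9 drops to a single bond. The atoms C2, H2, C4, C9, N7 and C6 make up a ring of six atoms at the transition state. The ethylene unit ends up as a vinyl group on C6.

What would one predict from these structures alone? One would expect a costly transfer, because a vinylic carbon-hydrogen bond should be short and strong and its loss should bring no allyl-type delocalization. The forecaster argued that only the new carbon-carbon bond and the conjugation gained could pay for this, and it expected a high barrier. The forecaster reasoned that the electrophilic C6 and the polarizable pi bond of ethylene would let C6-C2 develop first. Zwitterionic character built up there should make H2 acidic enough to migrate, and the hydrogen transfer should then come as a second phase with no minimum in between. The forecaster pictured two stages through one transition state. Within the transfer, C2-H2 and C4-H2 were expected to change together, with the hydrogen roughly midway at the saddle. The forecaster concluded that the transition state would be late, because the vinylic bond would have to be stretched before the saddle and the carbon-carbon bond should already be advanced there.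

Each of these expectations needs a number, and two conventions need fixing. Energies are given in electronic energy at B3LYP-D3(BJ)/def2-SVP in the gas phase, unless something else is named, and a barrier is counted from the complex of the two partners. By bond order is meant the Wiberg bond order in the IAO basis, by charge the IAO charge.

What has to be looked at near the start of the stretch? The place of H2 between C2 and C4, and the gap from C6 to C2. 3% into the stretch of the path in which the bonds change, the electronic energy at B3LYP-D3(BJ)/def2-SVP in the gas phase stands at 16.8 kcal/mol above the complex of the two partners; C4-H2 is 2.01 Å long (bond order 0.04), C6-C2 is 2.32 Å long (0.08), C2-H2 is 1.09 Å long (0.90).

The next thing to locate is the top of the climb. The transition state lies at 56% of the stretch of the path in which the bonds change. On the character of that saddle: the blind forecast that the transition state would be late does not hold: judged by how far the bond changes have come, the transition state is early.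

How high is it? Its height comes out as a barrier of 41.1 kcal/mol in electronic energy above the complex of the two partners at B3LYP-D3(BJ)/def2-SVP in the gas phase. Beside that value stands a barrier of 47.9 kcal/mol in electronic energy above the complex of the two partners at ωB97M-V/def2-TZVP//B3LYP-D3(BJ)/def2-SVP in the gas phase. The blind forecast of 45.0 kcal/mol for the barrier in electronic energy above the complex of the two partners at B3LYP-D3(BJ)/def2-SVP in the gas phase lies 3.9 kcal/mol over the calculated value.

Which bond moves in front of which? Along the path C4-H2 lags behind C6-C2. Where each change reaches its midpoint can be checked bond by bond. C6-C2 reaches half of its change at 49% of the stretch of the path in which the bonds change; C2-H2 reaches half of its change at 64% of that stretch; C4-H2 reaches half of its change at 66% of that stretch. As for the shape of the path, the blind forecast that the path would run in two stages does not hold: along the path the bonds change in one stage. And the hydrogen between C2 and C4? The forecast that the two bonds would change together along the path holds: along the path C2-H2 and C4-H2 change together.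

Past the saddle, has H2 reached C4, and what remains of its tie to C2? Near the close of the stretch the same three bonds give the answer. 98% into the stretch of the path in which the bonds change, the electronic energy at B3LYP-D3(BJ)/def2-SVP in the gas phase stands at 3.7 kcal/mol below the complex of the two partners; C4-H2 is 1.10 Å long (bond order 0.90), C6-C2 is 1.55 Å long (0.96), C2-H2 is 2.05 Å long (0.03). The point at 98% of that stretch is not the path's end: its energy stands 18.1 kcal/mol above the minimum at the product end of the path. The calculation gives a reaction energy of -21.8 kcal/mol in electronic energy between the minima at the two ends of the path at B3LYP-D3(BJ)/def2-SVP in the gas phase.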